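Let us start at the board with what the drawing gives us. On the left stands `COC(=O)C[N:1]=[N+:9]=[N-:6]`: the nitrogen N1 carries a methylene, and that methylene carries a methyl ester; N9 stands in the middle of the azide chain and N6 at its end. Beside it stands `[CH:5]#[C:4]CC(F)F`: C4 of the triple bond carries a methylene with a difluoromethyl group on it, and C5 at the other end carries a hydrogen.

Now we write the whole step with its labels: `COC(=O)C[N:1]=[N+:9]=[N-:6].FC(F)C[C:4]#[CH:5]>>COC(=O)C[n:1]1[n:9][n:6][cH:5][c:4]1CC(F)F`.

The step drawn here, read from left to right, is a 1,3-dipolar cycloaddition of an azide to an alkyne.

We count two bonds that form, N1-C4 and N6-C5. The substituted carbon C4 ends up on the nitrogen that bears the ester arm, and C5, with its hydrogen, ends up on the terminal nitrogen. The ring of the product has five members, three nitrogens and two carbons, with the ester arm and the difluoroethyl arm on neighbouring atoms.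

The saddle point between these two sides was located at B3LYP-D3(BJ)/def2-SVP, and the minima on both sides were optimised there as well. M06-2X/def2-TZVP and ωB97X-D/def2-TZVP enter as single points on those geometries. Our questions are plain ones. What does going to each of these levels do to the barrier of this one saddle point? And how high does the barrier stand at each?

We fix the convention now: here the level is B3LYP-D3(BJ)/def2-SVP in the gas phase, energies are told in electronic energy and a barrier is measured from the separated molecules, save where something else is named.

For the first of the two single-point levels, from B3LYP-D3(BJ)/def2-SVP to M06-2X/def2-TZVP//B3LYP-D3(BJ)/def2-SVP the barrier, counted from the separated molecules, rises by 10.7 kcal/mol; both barriers are in electronic energy in the gas phase. For the second, from B3LYP-D3(BJ)/def2-SVP to ωB97X-D/def2-TZVP//B3LYP-D3(BJ)/def2-SVP the barrier, counted from the separated molecules, rises by 9.8 kcal/mol; both barriers are in electronic energy in the gas phase.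

Now for the barriers themselves; in the calculation, on the geometries optimised at B3LYP-D3(BJ)/def2-SVP, the saddle point's and those of the minima on both sides, the barrier in electronic energy above the separated molecules in the gas phase comes to 11.7 kcal/mol at B3LYP-D3(BJ)/def2-SVP, 22.4 kcal/mol at M06-2X/def2-TZVP and 21.5 kcal/mol at ωB97X-D/def2-TZVP.

One question stays on the board: what does the reaction energy come to at each level? The calculation gives a reaction energy that comes to -78.0 kcal/mol between the separate, relaxed molecules of the two sides, in electronic energy at B3LYP-D3(BJ)/def2-SVP in the gas phase. Beside it we write a reaction energy that comes to -72.5 kcal/mol between the separate, relaxed molecules of the two sides, in electronic energy at M06-2X/def2-TZVP//B3LYP-D3(BJ)/def2-SVP in the gas phase. The remaining entry is a reaction energy that comes to -75.4 kcal/mol between the separate, relaxed molecules of the two sides, in electronic energy at ωB97X-D/def2-TZVP//B3LYP-D3(BJ)/def2-SVP in the gas phase.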